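What sits at the reacting atoms? Read it off the reaction as drawn: `CC(=O)/[CH:6]=[N+:9](\C)[CH2-:1].CN(C)[CH:4]=[CH2:8]>>CC(=O)[C@@H:6]1[N:9](C)[CH2:1][C@H:4](N(C)C)[CH2:8]1`. In the left-hand molecule, `[CH2-:1]/[N+:9](C)=[CH:6]/C(C)=O`, C1 is a methylene end with a formal negative charge. Its neighbour N9 bears a methyl group and a formal positive charge, and it has a double bond to C6. C6 bears one hydrogen and an acetyl group. In the partner, `[CH2:8]=[CH:4]N(C)C`, C4 bears one hydrogen and a dimethylamino group, C8 is a bare methylene end, and a double bond joins the two. The step drawn here, read from left to right, is a 1,3-dipolar cycloaddition of an azomethine ylide to an alkene. Which bonds change, then? Two new bonds appear: C6-C8 forms, and C1-C4 forms. C8-C4 drops to a single bond, and so does C6-N9. And what is new in the product, `CC(=O)[C@H:6]1[CH2:8][C@@H:4](N(C)C)[CH2:1][N:9]1C`? You now have a five-membered ring of N9, C1, C4, C8 and C6, and its nitrogen carries no formal charge. C6 and C4 are stereocentres, each with its configuration as drawn. In this class two molecules meet at the saddle point; level, geometries and harmonic frequencies: B3LYP-D3(BJ)/def2-SVP, gas phase; both barriers count from the separated molecules. To the electronic barrier is added the change in zero-point energy, the energy that a molecule's vibrations keep even at absolute zero. The electronic barrier of this step, 7.0 kcal/mol, becomes 8.4 kcal/mol with zero-point energy: the correction amounts to +1.4 kcal/mol. Among 170 steps of this class the correction runs from +1.1 kcal/mol to +1.9 kcal/mol in four cases of five, with +1.5 kcal/mol as its median; the step told here lies inside that range. The rule to carry over: electronic barrier plus 1.5 kcal/mol gives the barrier with zero-point energy, within 0.4 kcal/mol for at least four in five counted steps. Here: 8.5 kcal/mol by the sum, 8.4 kcal/mol by the calculation: 0.1 kcal/mol apart, inside the margin.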